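Look at what stands on the reacting atoms in `COC(=O)[C:9]#[N+:8][N-:6]C.c1coc([CH:3]=[O:4])n1>>COC(=O)[C:9]1=[N:8][N:6](C)[C@H:3](c2ncco2)[O:4]1`. On the left, C9 carries a methyl ester group and is triply bonded to N8, which bears a formal positive charge. Next to N8 you find N6, with a formal negative charge and a methyl group. And the partner? C3 is the carbon of an aldehyde, with one hydrogen, a double bond to O4, and an oxazole ring attached through the ring carbon that lies between the ring oxygen and the ring nitrogen. The step drawn here, read from left to right, is a 1,3-dipolar cycloaddition of a nitrile imine to a carbonyl group.

Which new bonds do you see on the right? Two bonds form: C9-O4 joins the ester-bearing carbon to the carbonyl oxygen, and N6-C3 joins the methyl-bearing nitrogen to the carbonyl carbon. What has become of the old multiple bonds? O4-C3 drops to a single bond, and C9-N8 is drawn triple on the left and double on the right. Is any bond gone outright? The drawing shows none broken. The two molecules have become one, with a new ring of five atoms: two carbons, two nitrogens and one oxygen, in the order C9, N8, N6, C3, O4. The formal charges of N6 and N8 are absent from the product as drawn. What about C3? It now carries four different partners, namely hydrogen, the oxazole ring, O4 and N6, and the product is drawn with one defined configuration at that carbon.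

Each reaction energy is taken between the separate, relaxed molecules of the two sides; one set of geometries, optimised at B3LYP-D3(BJ)/def2-SVP, serves both levels; electronic energies in the gas phase are used throughout. From B3LYP-D3(BJ)/def2-SVP to B3LYP-D3(BJ)/def2-TZVP this step's reaction energy goes from -48.8 kcal/mol to -42.2 kcal/mol; that is a shift of +6.6 kcal/mol. In this class, with 67 steps counted, the median shift is +6.4 kcal/mol and eight of ten fall between +5.2 kcal/mol and +7.9 kcal/mol; this step, one of those counted, lies inside that span. On a further step of the class, add 6.4 kcal/mol to the value at B3LYP-D3(BJ)/def2-SVP, and the result estimates its reaction energy at B3LYP-D3(BJ)/def2-TZVP, usually to within 1.5 kcal/mol (how far the span above reaches from its median); what the margin covers is the shift's spread among the counted steps, not the error of either level. Applied to this step, the rule turns -48.8 kcal/mol into -42.4 kcal/mol (plus 6.4 kcal/mol), where B3LYP-D3(BJ)/def2-TZVP gives -42.2 kcal/mol, 0.2 kcal/mol away, inside the margin.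

How often such an estimate holds was counted on some computed cases of the class; for further cases it may hold less often.

On the same geometries the more reliable ωB97M-V/def2-TZVP gives this step a reaction energy of -55.6 kcal/mol.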